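Which groups sit on the reacting atoms? In the alkyne `[CH:2]#[C:6]Cc1ccc(C)cc1`, a triple bond joins C2 and C6. C2 is the terminal carbon and carries one hydrogen. C6 is the inner carbon and carries a methylene group. That methylene group links C6 to a benzene ring with a methyl group in the para position, so the ring stands one carbon away from C6 and none of its atoms is labelled as reacting. The partner `Cl[B:3](Cl)[Cl:7]` is boron trichloride. B3 bears three chlorine atoms, and the labels single out one of them as Cl7.

What do the two molecules become? The reaction as drawn is `Cc1ccc(C[C:6]#[CH:2])cc1.Cl[B:3](Cl)[Cl:7]>>Cc1ccc(C/[C:6](=[CH:2]/[Cl:7])[B:3](Cl)Cl)cc1`.

As drawn, from left to right, this step is a haloboration of an alkyne, boron and the halogen adding to one side over four centres.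

Which bonds are made and which are lost? Two bonds form and one breaks. C6-B3 forms, joining the inner alkyne carbon to boron. C2-Cl7 forms, joining the terminal carbon to the labelled chlorine. B3-Cl7 breaks, so Cl7 leaves boron and ends up on carbon. C6-C2, drawn as a triple bond in the alkyne, is drawn as a double bond in the product.

Which carbon receives which atom? Boron goes to C6, the carbon with the methylene group, and chlorine goes to C2, the carbon with the hydrogen. In the product `Cc1ccc(C/[C:6](=[CH:2]/[Cl:7])[B:3](Cl)Cl)cc1`, C6 therefore bears B3, the methylene group and the double bond to C2. C2 bears Cl7, its hydrogen and the same double bond. As drawn, B3 and Cl7 stand on the same side of that double bond.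

What becomes of boron itself? B3 has three bonds on each side of the arrow. Its two unlabelled chlorine atoms stay in place, and C6 takes the position that Cl7 held, which leaves a dichloroboryl group on the alkene carbon.

What stays as it was? The methylene group, the benzene ring and its methyl group are drawn alike in the alkyne and in the product. The bonds drawn as forming and breaking lie among four atoms: C2, C6, B3 and Cl7.

At B3LYP-D3(BJ)/def2-SVP in the gas phase: electronic energies, counted from the complex of the two partners; a bond's progress is the share made of its change in Wiberg bond order between the path's two ends. The step has a barrier of 21.2 kcal/mol and a reaction energy of -13.1 kcal/mol. The saddle point in numbers: C6-B3 1.70 Å (bond order 0.65), C2-Cl7 2.43 Å (bond order 0.26) and B3-Cl7 1.94 Å (bond order 0.80). There the three forming and breaking bonds have come 41% of their way on the mean; in its class, 35 steps computed alike, the median is 41% and eight of ten lie between 36% and 46%: this step lies inside that span. Up to a reaction energy of -12.2 kcal/mol, their median, these steps make up the more downhill half, with saddle points at a median of 40%; the other half at 43%: in this class the bonds have come less far at the saddle points of the more downhill steps; this step is of the more downhill half. Its class beside two others computed alike, in the order of their median reaction energies; each gives that median and the median of how far the bonds have come at the saddle points: an oxidation of a sulfoxide to a sulfone by a peracid, 47 steps: -64.1 kcal/mol, 24%; this step's class, 35 steps: -12.2 kcal/mol, 41%; a four-centre elimination of a hydrogen halide, 60 steps: +14.1 kcal/mol, 50%. Within 5 points of the median of this step's class: there lie eight of ten or more of its steps, and so much a next step of the class has to allow for; less far the more downhill that next step is.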